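The ring of atoms in which the bonds change has five members at the saddle point, and those atoms carry their labels in the reaction as drawn: `Br[C:8]#[N+:3][O-:7].CS(=O)(=O)[C:9]#[N:6]>>CS(=O)(=O)[c:9]1[o:7][n:3][c:8](Br)[n:6]1`. As drawn, from left to right, this step is a 1,3-dipolar cycloaddition of a nitrile oxide to a nitrile.

The nitrile oxide `Br[C:8]#[N+:3][O-:7]` brings three reacting atoms in a chain. C8 carries the bromine and is triply bonded to N3. N3 has a formal positive charge. O7 is singly bonded to N3 and has a formal negative charge. The nitrile `CS(=O)(=O)[C:9]#[N:6]` brings two reacting atoms, C9 and N6, joined by a triple bond. N6 is the bare end of that molecule, with nothing further attached. C9 also carries a methylsulfonyl group, joined through sulfur, and that sulfur holds two oxo oxygens and a methyl group. The bromine on C8 and the methylsulfonyl group on C9 are the two substituents at the reacting atoms; N3, O7 and N6 carry none.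

Two bonds form in this step, and each joins one molecule to the other. C8-N6 forms between the carbon of the nitrile oxide and the nitrogen of the nitrile. O7-C9 forms between the oxygen of the nitrile oxide and the carbon of the nitrile. C8-N3 is a triple bond in the nitrile oxide and drops to a double bond in the product, written with localised bonds. N6-C9 is a triple bond in the nitrile and drops to a double bond in the same way. N3-O7 is drawn as a single bond on both sides.

The product `CS(=O)(=O)[c:9]1[n:6][c:8](Br)[n:3][o:7]1` is an oxadiazole, a new ring of five atoms. In it C8 bears the bromine, C9 bears the methylsulfonyl group, and the formal charges on N3 and O7 are gone.

Counted from the separated molecules; in this class two molecules meet at the saddle point; all at B3LYP-D3(BJ)/def2-SVP, geometries and harmonic frequencies too, as ideal gases at 298.15 K and 1 atm each. Added here are the changes in zero-point energy and thermal enthalpy and the entropy term, which is minus the temperature times the change in entropy. In electronic energy 4.5 kcal/mol, in free energy 16.7 kcal/mol: this reaction's correction comes to +12.2 kcal/mol. By itself the entropy term is +12.3 kcal/mol: two molecules that moved freely are one unit at the saddle point, and that motion is now vibration. In the 56 reactions counted for this class the median correction is +12.7 kcal/mol, four in five from +11.7 kcal/mol to +13.6 kcal/mol; here it lies inside that range. What to try on a further reaction of the class: add 12.7 kcal/mol, allow a margin of 1.0 kcal/mol; at least four cases in five stayed inside that. This reaction's own sum, 17.2 kcal/mol, misses the computed 16.7 kcal/mol by 0.5 kcal/mol: inside the margin.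

How often such an estimate holds was counted on some computed cases of the class; for further cases it may hold less often.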